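`O=[C:4]([CH:9]=[N+:1]=[N-:7])[CH2:2]F>>[N:7]#[N:1].O=[C:4]=[CH:9][CH2:2]F`

`O=[C:4]([CH:9]=[N+:1]=[N-:7])[CH2:2]C1OCCO1>>[N:7]#[N:1].O=[C:4]=[CH:9][CH2:2]C1OCCO1`

The two reactions shown share their class: either one, taken from left to right as drawn, is a Wolff rearrangement.

Common to the fluoro member and the 1,3-dioxolan-2-yl member is the reacting skeleton, a diazo ketone on the left-hand side of each arrow. One molecule stands there: the carbonyl carbon C4 is bonded to C2 and to C9, and C9 carries one hydrogen and the diazo unit of N1 and N7. The right-hand side holds two molecules: dinitrogen, made up of N1 and N7, and a ketene in which C4 carries the oxygen and is doubly bonded to C9. The same changes separate the two sides in both members. The new bond is C2-C9. C2-C4 and C9-N1 are gone. C4-C9, single on the left-hand side, rises to a double bond, and N1-N7, double on the left-hand side, is triple on the right-hand side. One group is changed from one member to the other: a fluorine atom in the fluoro member, and in the 1,3-dioxolan-2-yl member a five-membered ring with two oxygen atoms, attached through the ring carbon that lies between them. On each side of each reaction this group stands on C2 itself, one of the atoms whose bonds change.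

The same structures, optimised at B3LYP-D3(BJ)/def2-SVP, are used for both kinds of energy, and the harmonic frequencies come from that level; the four reaction energies are computed at B3LYP-D3(BJ)/def2-SVP for the gas phase; a difference of 1.0 kcal/mol or less is too close to call; above that, the lower reaction energy is the more negative or less positive one; right-hand side less left-hand side, taken between the separate, relaxed molecules of the two sides: that is either member's reaction energy; free energy is meant at 298.15 K, with each molecule as an ideal gas at 1 atm; where one molecule becomes two, vibration is traded for the free motion of a further molecule, and the entropy so gained puts the reaction energy in free energy below the electronic one.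

In electronic energy the fluoro member shows a reaction energy of -24.8 kcal/mol, the 1,3-dioxolan-2-yl member one of -23.7 kcal/mol; the difference comes to 1.1 kcal/mol, and the lower value belongs to the fluoro member.

For the reaction energy in free energy the calculation returns -37.0 kcal/mol for the fluoro member and -36.0 kcal/mol for the 1,3-dioxolan-2-yl member: a difference of 1.0 kcal/mol, too close to call.

The 1,3-dioxolan-2-yl member's reaction energy less the fluoro member's equals the energy of an exchange on paper, in which the 1,3-dioxolan-2-yl member's reaction runs forwards and the fluoro member's backwards.

Between electronic energy and free energy the shifts in reaction energy are -12.2 kcal/mol for the fluoro member, -12.3 kcal/mol for the 1,3-dioxolan-2-yl member; that takes the difference from +1.1 kcal/mol to +1.0 kcal/mol: a change of 0.1 kcal/mol.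

The count for this class covers 135 pairs built from 108 reactions: signs aside, the median is 12.5 kcal/mol for a reaction energy's shift and 0.4 kcal/mol for a difference's change, and 0.7 kcal/mol bounds the change in eight pairs out of ten; for the 63 pairs that can be ranked in electronic energy, the ranking in free energy is the same in 48, reversed in none and too close to call in 15; this pair was itself counted for the class.

Looking ahead to the next pair of this class, carry the difference in electronic energy over unchanged; eight times out of ten the difference in free energy lies within 0.7 kcal/mol of that; the ranking is kept in 48 of 63 ranked pairs; a difference changes by 0.4 kcal/mol in the median, a reaction energy on its own shifts by 12.5 kcal/mol: at least twice as much; the counts compare one setting with the other and give no verdict on the harmonic treatment.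

For this pair the rule is off by 0.1 kcal/mol, a miss within the 0.7 kcal/mol that covers eight pairs in ten; the ranking that can be given in electronic energy, with the fluoro member lower, is too close to call in free energy.

How often such an estimate holds was counted on some computed cases of the class; for further cases it may hold less often.

The electronic reaction energies are better taken from ωB97M-V/def2-TZVP, which on the same geometries gives -38.0 kcal/mol for the fluoro member and -35.3 kcal/mol for the 1,3-dioxolan-2-yl member. In free energy, by the same corrections as above, they become -50.2 kcal/mol for the fluoro member and -47.6 kcal/mol for the 1,3-dioxolan-2-yl member, so there the fluoro member has the lower reaction energy.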